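`CC(=O)[N-:1][N+:8](C)=[CH2:6].C/[CH:9]=[CH:7]\CC#N`

Bonds to make: C6-C9 and N1-C7, in `CC(=O)[N-:1][N+:8](C)=[CH2:6].C/[CH:9]=[CH:7]\CC#N>>CC(=O)[N:1]1[N:8](C)[CH2:6][C@H:9](C)[C@@H:7]1CC#N`. Nothing in the drawing breaks outright. C6-N8 drops to a single bond, and C9-C7 drops to a single bond as well. As drawn, from left to right, this step is a 1,3-dipolar cycloaddition of an azomethine imine to an alkene.

Now the partners, one at a time, so the atoms stay straight in my head. One partner is `CC(=O)[N-:1][N+:8](C)=[CH2:6]`. N1 carries the formal negative charge and an acetyl group. N8 carries the formal positive charge and a methyl group, is bonded to N1, and is doubly bonded to the methylene carbon C6. Each partner is neutral overall, the dipole holding its plus and minus on neighbouring nitrogens. The other partner is `C/[CH:9]=[CH:7]\CC#N`. Its double bond joins C9, which bears a methyl group, to C7, which bears a cyanomethyl group, and these two substituents are drawn cis.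

The product is `CC(=O)[N:1]1[N:8](C)[CH2:6][C@H:9](C)[C@@H:7]1CC#N`. It has a five-membered ring. Going round from N1, the ring runs through N8, C6, C9 and C7 and back to N1. So the methylene end C6 goes to the carbon bearing the methyl group, and N1 goes to the carbon bearing the cyanomethyl group. Both nitrogens are formally neutral in the drawn product. The cyano group and the acetyl group stay as they are.

Energies and bond orders next. Here the level is B3LYP-D3(BJ)/def2-SVP in the gas phase, energies are told in electronic energy and a barrier is measured from the complex of the two partners, save where something else is named. This step's numbers are for its endo transition state. The bond orders are of Wiberg's kind, in the IAO basis.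

The pairs to watch are C6 with C9 and N1 with C7: the point at 3% of the stretch of the path in which the bonds change has an electronic energy at B3LYP-D3(BJ)/def2-SVP in the gas phase of 5.0 kcal/mol above the complex of the two partners, with 2.76 Å for C6-C9 (bond order 0.06), 2.66 Å for N1-C7 (0.06).

How high is the saddle point above the complex? The calculation gives a 12.8 kcal/mol barrier above the complex of the two partners, in electronic energy at B3LYP-D3(BJ)/def2-SVP in the gas phase. Beside it stands an 18.5 kcal/mol barrier above the complex of the two partners, in electronic energy at ωB97M-V/def2-TZVP//B3LYP-D3(BJ)/def2-SVP in the gas phase.

Where on the path does the transition state lie? 45% of the stretch of the path in which the bonds change lies before the transition state.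

How far have the forming bonds come there, in bond order? The two forming bonds have made 35% of their change in bond order at the transition state, on average: by that measure (under 40% early, over 60% late) it is early; where it lies on the way, in per cent of the stretch, is another measure. The path has a single stage.

Back to the same pairs, C6 with C9 and N1 with C7: the point at 75% of the stretch of the path in which the bonds change has an electronic energy at B3LYP-D3(BJ)/def2-SVP in the gas phase of 2.5 kcal/mol below the complex of the two partners, with 1.66 Å for C6-C9 (bond order 0.87), 2.00 Å for N1-C7 (0.64).

From the point at 75% of that stretch the energy has 31.7 kcal/mol yet to fall to the minimum at the product end of the path. The step has a -34.2 kcal/mol reaction energy between the minima at the two ends of the path, in electronic energy at B3LYP-D3(BJ)/def2-SVP in the gas phase.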